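In the reaction `[c:9]1([O-:3])c([nH]c(c2ccccc12)=O)C(=O)c1cccc(c1)[N+]([O-])=O.[CH3:7][Br:4]>>c1(cc(ccc1)C(=O)c1[nH]c(=O)c2ccccc2[c:9]1[O:3][CH3:7])[N+](=O)[O-].[Br-:4]`, the forecaster pictured O3 attacking C7 from the side opposite Br4. The step is a displacement of halide from an alkyl halide by an aryloxide. As drawn, O3 is bonded to C9 in the substrate and C7 to Br4 in the bromomethane; in the products, O3 is bonded to C7 and bromide stands alone.

The forecaster judged O3 a poor nucleophile for an oxygen anion. It expected the charge on O3 to spread into the ring system and especially into the neighbouring aryl ketone with its nitrophenyl group. The adjacent ring nitrogen-hydrogen might also help to stabilise the anion. The oxide should therefore be much less basic than a simple phenoxide and close to bromide in anion stability. The forecaster concluded that the driving force would be weak. The delocalisation of the charge should be lost as the transition state forms. The forecaster reasoned that the barrier would lie near the intrinsic value for methyl transfer between oxygen and bromine. A highly reactive alkoxide would have a much smaller barrier. The forecaster also reasoned that a weak nucleophile would give a somewhat late transition state, compared with a phenoxide reaction. It expected a stretched carbon-bromine bond and a forming bond from O3 to C7 at distances to match.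

What is the barrier, and how long are the two changing bonds at the transition state? A neural network potential named OrbMol v2 produced both geometries and energies. Throughout, barriers count from the complex of the two partners, as gas-phase electronic energy, if nothing else is said. The computation shows a barrier of 21.7 kcal/mol. The blind guess of 20.0 kcal/mol for the barrier lies 1.7 kcal/mol under the calculated value. A single initial conformer stands behind the barrier.

Now the saddle point itself. Here, GFN2-xTB supplied the Wiberg bond orders and the charges. The three atoms of the exchange span an angle O3-C7-Br4 of 177° at the saddle. The substrate has given up charge at the saddle point, and the bromomethane has taken up charge at the transition state. The computed structure has an O3-C7 bond order of 0.45 at the saddle point and a C7-Br4 bond order of 0.44, beside a C9-O3 bond order of 1.30.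

The lengths remain. The product has an O3-C7 distance of 1.45 Å at the product end of the path. The saddle point shows O3-C7 at 1.87 Å at the saddle point. The guess of 1.97 Å for O3-C7 is 0.10 Å longer than the calculated value. For the breaking bond, the reactants have C7-Br4 at 1.95 Å in the path's first minimum, and the saddle point shows C7-Br4 measuring 2.51 Å at the transition state. The guess of 2.38 Å for C7-Br4 is 0.13 Å shorter than the calculated value. The potential approximates ωB97M-V/def2-TZVPD.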